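What can be read off the structures as drawn? The reactant `C[C-:3](C#N)[NH2+:1][CH3:9]` has a formally negative carbon, C3, bonded directly to a formally positive nitrogen, N1. C3 carries a methyl group and a cyano group. N1 carries two hydrogens and the methyl carbon C9. In the product `C[C:3](C#N)([NH2:1])[CH3:9]` both formal charges are gone, and C3 holds two methyl groups, the cyano group and an amino group.

Which bonds have to change? C9-N1 breaks and C3-C9 forms. The bond between C3 and N1 is drawn single on both sides, so the three reacting atoms make a ring of three atoms at the transition state.

What would one expect for the climb? The forecaster reasoned that a methyl group bound to both neighbours at once is an electronically unfavourable arrangement. It reasoned that the cyano group spreads out the negative charge of C3, and that this should make the barrier larger. The forecaster thought that the methyl group on C3 would add a little to the difficulty at the receiving carbon.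

And for the geometry? The forecaster expected the bond from C9 to nitrogen to be stretched beyond a normal single bond, while the new bond to C3 would still be long. It reasoned that the breaking bond needs a smaller change in length to reach its midpoint than the forming bond does, so it expected the breaking bond to be further along at the saddle point.

The data set of Grambow, Pattanaik and Green gives the saddle point and the energies at ωB97X-D3/def2-TZVP: enthalpies in the gas phase, each side as the set optimised it. Ours, at B3LYP-D3(BJ)/def2-SVP on the set's geometries, are the bond orders (Wiberg, IAO basis), the IAO charges and any energy named at that level. The set checked that the motion of the imaginary mode fits the bonds that change, and it reports no path followed down from the saddle point. In the set the step runs the other way round, from the side told here as the product; the barrier at the set's level is counted from the set's own energies of the saddle point and of the side told here as the reactant.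

How long are the two bonds at the saddle point? The optimised structure has C9-N1 at 1.84 Å and C3-C9 at 2.02 Å at the transition state. For reference, the calculation finds a C9-N1 distance of 1.48 Å in the reactant and a C3-C9 distance of 1.53 Å in the product. On the breaking bond, the blind forecast of 1.95 Å for C9-N1 at the transition state is 0.11 Å longer than the calculated value and counts as a hit. The forecast of 2.15 Å for C3-C9 is 0.13 Å longer than the calculated value and counts as a hit.

How far has each bond come? In bond order, C9-N1 has made 51% of its change in bond order, and C3-C9 has made 42% of its change in bond order. On average the two forming and breaking bonds stand at 46% of their change in bond order. As to the comparison between the two, the blind forecast that C9-N1 would be further along than C3-C9 at the transition state has the numbers leaning in its favour: they put C9-N1 ahead, though not by enough on every measure for a firm call.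

Which side does the saddle point look like? This is a central transition state.

Where does the charge sit? N1 shows a charge of -0.15 e on N1 in the reactant and a charge of -0.39 e on N1 at the transition state. C3 shows a charge of -0.29 e on C3 in the reactant and a charge of -0.13 e on C3 at the transition state.

How high is the barrier? The computed energies yield a barrier above the reactant that comes to 53.4 kcal/mol. For this height, the blind forecast of 31.0 kcal/mol for the barrier lies 22.4 kcal/mol under the calculated value.

How do the two sides compare? The step has a reaction energy of -55.2 kcal/mol.

And the way back? It faces a reverse barrier above the product that comes to 108.5 kcal/mol.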